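Start at the reactant end of the path, with two separate molecules in front of you and none of the new bonds drawn yet. On one side you have the azide `[N-]=[N+]=Nc1c(F)c(F)c(F)c(F)c1F`, on the other the alkene `C=CN(C)C`. With labels on the atoms that matter, the step is `Fc1c(F)c(F)c([N:2]=[N+:4]=[N-:5])c(F)c1F.CN(C)[CH:3]=[CH2:6]>>CN(C)[C@@H:3]1[N:2](c2c(F)c(F)c(F)c(F)c2F)[N:4]=[N:5][CH2:6]1`. The step drawn here, read from left to right, is a 1,3-dipolar cycloaddition of an azide to an alkene.

Now go through the structures atom by atom. The azide is a chain of three nitrogens, N2, N4 and N5, and N2 carries the pentafluorophenyl ring. N4 stands in the middle of the chain with a formal positive charge, and N5 at the outer end carries the formal negative charge. The alkene has two carbons, C3 and C6. C3 carries the dimethylamino group and a hydrogen, and C6 is a methylene end. The drawing asks for two new bonds, N2-C3 and N5-C6. C3-C6 drops to a single bond, and N2-N4 drops to a single bond. In the product as drawn, N2, N4, N5, C6 and C3 make up a ring of five atoms, with a double bond between N4 and N5, and both formal charges of the azide are gone.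

That leaves you two things to find out along the path: where the transition state lies, and whether the two new bonds change together or one after the other.

For the energies, keep one convention in mind: unless something else is named, an energy here is an electronic energy at B3LYP-D3(BJ)/def2-SVP in the gas phase and a barrier is counted from the complex of the two partners. For the bonds, keep another: the bond orders are of Wiberg's kind, in the IAO basis.

Now fix your eyes on two atom pairs, N2 with C3 and N5 with C6. The point at 1% of the stretch of the path in which the bonds change has an electronic energy at B3LYP-D3(BJ)/def2-SVP in the gas phase of 4.2 kcal/mol above the complex of the two partners, with 2.73 Å for N2-C3 (bond order 0.03), 2.62 Å for N5-C6 (0.08).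

Where does the transition state lie? The transition state comes at 29% of the stretch of the path in which the bonds change. How high is it? The calculation gives a barrier that comes to 8.6 kcal/mol in electronic energy above the complex of the two partners at B3LYP-D3(BJ)/def2-SVP in the gas phase. Beside that barrier stands a barrier that comes to 14.0 kcal/mol in electronic energy above the complex of the two partners at ωB97M-V/def2-TZVP//B3LYP-D3(BJ)/def2-SVP in the gas phase. How far have the bond changes come there? Judged by how far the bond changes have come at the transition state, 30% on average (under 40% early, over 60% late), the transition state is early; the per cent of the stretch says where it lies on the way, which is another measure.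

Do N2-C3 and N5-C6 change together, or one after the other? Along the path N2-C3 lags behind N5-C6. You can put a place on each bond: N5-C6 is half changed at 31% of the stretch of the path in which the bonds change, and N2-C3 is half changed at 71% of that stretch. Along the path the bonds change in one stage.

Now look again at N2 and C3, then at N5 and C6. The point at 100% of the stretch of the path in which the bonds change has an electronic energy at B3LYP-D3(BJ)/def2-SVP in the gas phase of 11.0 kcal/mol below the complex of the two partners, with 1.60 Å for N2-C3 (bond order 0.81), 1.47 Å for N5-C6 (0.99). At 100% of that stretch the path is not yet at its end: the energy there lies 9.6 kcal/mol above the minimum at the product end of the path. For the step as a whole, you get a reaction energy that comes to -20.6 kcal/mol in electronic energy between the minima at the two ends of the path at B3LYP-D3(BJ)/def2-SVP in the gas phase.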